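What does it take to close a ring across this triple bond, and where on the path does the saddle point stand? Here is the step as drawn: `COC(OC)/[CH:4]=[S+:2]/[O-:5].C[C:1]#[C:3]Br>>COC(OC)[C@@H:4]1[S:2][O:5][C:1](C)=[C:3]1Br`. As drawn, from left to right, this step is a 1,3-dipolar cycloaddition of a sulfine (a thiocarbonyl oxide) to an alkyne. Partner A is `COC(/[CH:4]=[S+:2]/[O-:5])OC`, which bears S2, C4 and O5, and partner B is `C[C:1]#[C:3]Br`, which bears C1 and C3.

Start with what you can read off the drawing. In partner A, S2 stands between C4 and O5, with a formal plus on S2 and a formal minus on O5. C4 carries a hydrogen and the carbon with the two methoxy groups. In partner B, C1 bears the methyl group and C3 bears the bromine.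

Which bonds have to form? Two: C4-C3 and O5-C1. The product ring holds five atoms. C4-S2 drops to a single bond, and C3-C1 ends as a double bond.

So what does the saddle point look like? How far apart are the reacting atoms there? The optimised structure has 2.25 Å for C4-C3 and 2.25 Å for O5-C1 at the transition state. Now you need a measure of bonding. The charges are IAO charges and the bond orders are of Wiberg's kind, in the IAO basis, at B3LYP-D3(BJ)/def2-SVP. The bond order of C4-C3 at the transition state, 0.32, is larger than that of O5-C1, 0.24. What about the bonds that are already there? The calculation finds a C4-S2 bond order of 1.37 at the transition state, a C3-C1 bond order of 2.42 and an S2-O5 bond order of 1.17.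

Where does that put the saddle point along the path? The two forming bonds have made 27% of their change in bond order on average, and the saddle point is early. Is there an intermediate stretch to look for? Along the path the bonds change in one stage.

Now for the cost. The level is PBE0-D3(BJ)/def2-SVP//B3LYP-D3(BJ)/def2-SVP in the gas phase and the energies are given in electronic energy, unless something else is named; a barrier is counted from the complex of the two partners. The calculation gives a 17.3 kcal/mol barrier in electronic energy above the complex of the two partners at PBE0-D3(BJ)/def2-SVP//B3LYP-D3(BJ)/def2-SVP in the gas phase. Which partner pays more to bend into shape? The electronic distortion energy of partner B at B3LYP-D3(BJ)/def2-SVP in the gas phase, 12.5 kcal/mol, is larger than that of partner A, 10.2 kcal/mol.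

And where does the step end? The computed path closes with a -72.0 kcal/mol reaction energy in electronic energy between the minima at the two ends of the path at PBE0-D3(BJ)/def2-SVP//B3LYP-D3(BJ)/def2-SVP in the gas phase. The def2-SVP basis is too small for the bonds of oxidised sulfur. On the same geometries the more reliable ωB97M-V/def2-TZVP gives this step a barrier of 24.7 kcal/mol and a reaction energy of -56.0 kcal/mol.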